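I start from the drawing: `Cc1ccc(/[N:2]=[CH:3]/[O:7][c:1]2ccccc2)cc1>>Cc1ccc([N:2]([CH:3]=[O:7])[c:1]2ccccc2)cc1`. The forecaster thought of one event on seeing it: an aryl group passing from oxygen to nitrogen inside a single molecule.

I read the atoms. C1 belongs to the unsubstituted phenyl ring and is bonded to O7. O7 is bonded to C3, and C3 carries one hydrogen and a double bond to N2. N2 carries the second ring, the one with the methyl group. On the right, N2 carries both rings and C3, and C3 carries O7 as a carbonyl oxygen. So C1-N2 forms and C1-O7 breaks. O7-C3 rises to a double bond and C3-N2 drops to a single bond.

The step drawn here, read from left to right, is a Chapman rearrangement.

The forecaster pictured the lone pair on N2 attacking C1 while C1-O7 stretched. It reasoned that N2, C3, O7 and C1 would close into a tight cyclic array at the transition state. The forecaster expected three costs. Bending the chain from N2 through C3 to O7 should cost energy. Giving up part of the ring's pi stabilisation at C1 should cost energy too. Overlap of the nitrogen lone pair with the ring should be poor. The forecaster reasoned that the bare phenyl ring would offer no withdrawing group to help, and that the ring on N2 would donate only weakly. These costs should make up the forecaster's figure for the barrier. The forecaster argued that the cyclic constraint would force bond making and bond breaking to run in step. It reasoned that both partial bonds to C1 should be long and of like length. The forecaster expected a central transition state.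

Now I turn to the calculation, and I begin with the height. Energies are given in electronic energy at PBE0-D3(BJ)/def2-SVP//B3LYP-D3(BJ)/def2-SVP in the gas phase, unless something else is named, and a barrier is counted from the reactant at its lowest located minimum. What does the climb come to? The calculation gives a barrier of 44.7 kcal/mol in electronic energy above the reactant at its lowest located minimum at PBE0-D3(BJ)/def2-SVP//B3LYP-D3(BJ)/def2-SVP in the gas phase. The blind forecast of 39.0 kcal/mol for the barrier in electronic energy above the reactant at its lowest located minimum at PBE0-D3(BJ)/def2-SVP//B3LYP-D3(BJ)/def2-SVP in the gas phase lies 5.7 kcal/mol under the calculated value.

I note the energy of the whole step as well. Between the two sides stands a reaction energy in electronic energy between the separate, relaxed molecules of the two sides at PBE0-D3(BJ)/def2-SVP//B3LYP-D3(BJ)/def2-SVP in the gas phase that comes to -18.9 kcal/mol. I check the route next. The path runs in one stage.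

Then I take the geometry, one bond at a time. For the new bond, the optimised structures have C1-N2 at 1.43 Å at the product end of the path and C1-N2 at 1.92 Å at the transition state. The forecast of 1.95 Å for C1-N2 is 0.03 Å longer than the calculated value and counts as a hit.

I move to the bond that is lost. The computed geometry holds C1-O7 at 1.38 Å at the reactant end of the path and C1-O7 at 1.81 Å at the transition state. The forecast of 1.95 Å for C1-O7 is 0.14 Å longer than the calculated value and counts as a hit.

What does the motion over the top look like? The mode carries a single imaginary frequency of 611i cm-1. C1-N2 makes up 37% of the stretching of the two forming and breaking bonds in the imaginary mode, and C1-O7 makes up 63% of the stretching of the two forming and breaking bonds in the imaginary mode.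

I want the electrons next. Charges are IAO charges and bond orders are Wiberg bond orders in the IAO basis, at B3LYP-D3(BJ)/def2-SVP. Oxygen comes up with O7 with a charge of -0.28 e at the reactant end of the path and O7 with a charge of -0.39 e at the transition state. Nitrogen comes up with N2 with a charge of -0.32 e at the reactant end of the path and N2 with a charge of -0.23 e at the transition state.

I go through the bond orders now. The two bonds to the migrating carbon show C1-N2 with a bond order of 0.46 and C1-O7 with a bond order of 0.50. The two bonds of the central chain show O7-C3 with a bond order of 1.36 and C3-N2 with a bond order of 1.53.

How far has each bond come? C1-N2 has covered 45% of the way to its product bond order, and C1-O7 has covered 50% of the way to its product bond order. At the transition state, C1-O7 and C1-N2 are about equally far along. On average the two forming and breaking bonds stand at 47% of their change in bond order at the transition state. The calculation also reports a synchronicity of 0.95 at the transition state. The blind forecast that the transition state would be central holds: the transition state is central.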